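A: Look at what sits on the ring atoms in `C[Si](C)(C)[C@H:2]1[C:6](=O)[CH:3]=[C:8]1c1ccoc1>>C[Si](C)(C)/[CH:2]=[C:8](/c1ccoc1)[CH:3]=[C:6]=O`. C2 carries the trimethylsilyl group and one hydrogen, C6 next to it is the ketone carbon, C3 carries one hydrogen, and C8 carries the furan ring.

B: And the ring itself?

A: The ring on the left has four members. It runs from C2 through C6, C3 and C8 back to C2, with the double bond between C3 and C8.

B: What differs on the right?

A: The ring is gone, and the chain runs C2, C8, C3, C6, with the oxygen still on C6. C6-C2 breaks. C8-C2 rises to a double bond, C3-C8 drops to a single bond, and C6-C3 rises to a double bond. The trimethylsilyl group stays on C2 and the furan ring stays on C8.

B: What do we call the step?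

A: The step drawn here, read from left to right, is an electrocyclic ring opening of a cyclobutenone to a vinylketene.

B: What would one expect from the structures alone?

A: The forecaster reasoned that the ring bond would have to stretch substantially before the pi reorganisation paid back. It expected the silyl group to rotate outward and to bring the barrier below that of the parent ring, but it mistook the direction of rotation, which is inward, since the drawn product has the silyl group cis to C3. The forecaster thought that the furan ring would lend the transition state some conjugation. The transition state should be central. The path should run in one stage with no intermediate.

B: Then to the calculation. What are its numbers counted against?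

A: Unless something else is named, an energy here is an electronic energy at B3LYP-D3(BJ)/def2-SVP in the gas phase, and a barrier is counted from the minimum at the reactant end of the path. Bond orders are Wiberg bond orders in the IAO basis.

B: At what point of the stretch does C6-C2 reach the middle of its change?

A: C6-C2 reaches half of its change at 49% of the stretch of the path in which the bonds change.

B: And where does C6-C2 stand at the highest point of the path?

A: At 57% of the stretch of the path in which the bonds change the electronic energy at B3LYP-D3(BJ)/def2-SVP in the gas phase is 22.3 kcal/mol above the minimum at the reactant end of the path, with C6-C2 at 2.18 Å (bond order 0.39).

B: How high is that climb?

A: The calculation gives a barrier in electronic energy above the minimum at the reactant end of the path at B3LYP-D3(BJ)/def2-SVP in the gas phase that comes to 22.3 kcal/mol. Right beside it stands a barrier in electronic energy above the minimum at the reactant end of the path at ωB97M-V/def2-TZVP//B3LYP-D3(BJ)/def2-SVP in the gas phase that comes to 24.3 kcal/mol. For the height of the climb, the blind forecast of 26.0 kcal/mol for the barrier in electronic energy above the minimum at the reactant end of the path at B3LYP-D3(BJ)/def2-SVP in the gas phase came out 3.7 kcal/mol too high.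

B: Where does the transition state lie?

A: The blind forecast that the transition state would be central does not hold: judged by how far the bond changes have come, the transition state is late.

B: And the course of the path as a whole?

A: The forecast that the path would run in one stage holds: along the path the bonds change in one stage.

B: What does C6-C2 look like on the far side of the summit?

A: At 95% of the stretch of the path in which the bonds change the electronic energy at B3LYP-D3(BJ)/def2-SVP in the gas phase is 15.5 kcal/mol above the minimum at the reactant end of the path, with C6-C2 at 2.54 Å (bond order 0.11). At 95% of that stretch the path is not yet at its end: the energy there lies 11.1 kcal/mol above the minimum at the product end of the path. The step carries a reaction energy of 4.4 kcal/mol in electronic energy between the minima at the two ends of the path at B3LYP-D3(BJ)/def2-SVP in the gas phase.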